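In `O=C1CC[N+:1](=[CH2:6])[N-:5]1.C1CC([CH:9]=[CH2:2])C1>>O=C1CC[N:1]2[CH2:6][C@@H:9](C3CCC3)[CH2:2][N:5]12`, two bonds have to form, C6-C9 and N5-C2. On the dipole, C6-N1 drops to a single bond; on the alkene, C9-C2 drops to a single bond. The drawn negative charge starts on N5 and the positive charge on N1, and the drawn product carries neither. The cyclobutyl group stands on C9, while C6 and C2 are the two methylene ends.

As drawn, from left to right, this step is a 1,3-dipolar cycloaddition of an azomethine imine to an alkene.

How high is the saddle point of this step, the transition state of endo shape? The height needs a convention: unless something else is named, barriers are counted from the separated molecules and given in electronic energy, in the gas phase, at ωB97M-V/def2-TZVP//B3LYP-D3(BJ)/def2-SVP. The bare electronic energy of the endo transition state gives a barrier that comes to 10.7 kcal/mol above the separated molecules, in electronic energy at ωB97M-V/def2-TZVP//B3LYP-D3(BJ)/def2-SVP in the gas phase.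

Does that number stay put once further terms enter the energy? Zero-point energy is the first addition. With it, the calculation arrives at a barrier that comes to 12.4 kcal/mol above the separated molecules, in electronic energy with zero-point energy at ωB97M-V/def2-TZVP//B3LYP-D3(BJ)/def2-SVP in the gas phase. Going from electronic energy to electronic energy with zero-point energy at B3LYP-D3(BJ)/def2-SVP in the gas phase raises the barrier, counted from the separated molecules, by 1.7 kcal/mol.

What does the enthalpy make of the same saddle point? The enthalpy of activation is the difference in heat content between the transition state and the separated reactants. For this step the figure is a barrier that comes to 11.6 kcal/mol above the separated molecules, in enthalpy at ωB97M-V/def2-TZVP//B3LYP-D3(BJ)/def2-SVP in the gas phase. Going from electronic energy to enthalpy at B3LYP-D3(BJ)/def2-SVP in the gas phase moves the barrier, counted from the separated molecules, by 0.9 kcal/mol: the two values count as about the same.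

Where does the free energy place it? The harmonic treatment yields a barrier that comes to 26.1 kcal/mol above the separated molecules, in free energy (harmonic, 1 atm) at ωB97M-V/def2-TZVP//B3LYP-D3(BJ)/def2-SVP in the gas phase. Going from electronic energy to free energy (harmonic, 1 atm) at B3LYP-D3(BJ)/def2-SVP in the gas phase raises the barrier, counted from the separated molecules, by 15.4 kcal/mol.

Does the handling of the low modes matter? Treated after Grimme, they give a barrier that comes to 26.4 kcal/mol above the separated molecules, in free energy (low modes after Grimme, 1 atm) at ωB97M-V/def2-TZVP//B3LYP-D3(BJ)/def2-SVP in the gas phase. Going from electronic energy to free energy (low modes after Grimme, 1 atm) at B3LYP-D3(BJ)/def2-SVP in the gas phase raises the barrier, counted from the separated molecules, by 15.7 kcal/mol.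

One choice remains, the standard state. With that choice changed, the harmonic free energy comes out as a barrier that comes to 24.2 kcal/mol above the separated molecules, in free energy (harmonic, 1 M) at ωB97M-V/def2-TZVP//B3LYP-D3(BJ)/def2-SVP in the gas phase. The treatment after Grimme comes out as a barrier that comes to 24.5 kcal/mol above the separated molecules, in free energy (low modes after Grimme, 1 M) at ωB97M-V/def2-TZVP//B3LYP-D3(BJ)/def2-SVP in the gas phase.

Where does the step lead?

The step has a reaction energy of -34.6 kcal/mol between the minima at the two ends of the path, in electronic energy at B3LYP-D3(BJ)/def2-SVP in the gas phase.

The path shows a reaction energy of -38.7 kcal/mol between the minima at the two ends of the path, in electronic energy at ωB97M-V/def2-TZVP//B3LYP-D3(BJ)/def2-SVP in the gas phase.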